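I begin with what the forecaster thought on seeing the structures. The forecaster pictured an acyl group hopping within one molecule. I write the step down so that I can check each atom: `O=C[C:8](=[O:4])[CH2:7][CH:2]=O>>O=C[C:8]([O:4][CH:2]=O)=[CH2:7]`.

I read the drawing myself. In the reactant `O=[CH:2][CH2:7][C:8](=[O:4])C=O`, C2 is a formyl carbon bonded to the methylene carbon C7. C7 is bonded to C8, and C8 carries the ketone oxygen O4. In the product `[CH2:7]=[C:8](C=O)[O:4][CH:2]=O`, C2 is bonded to O4. So C2-C7 breaks. C2-O4 forms. C8-O4 drops to a single bond. C8-C7 rises to a double bond. The reacting atoms are C2, C7, C8 and O4, so the ring at the saddle point has four atoms. I commit to that and move on.

Now the forecaster's reasoning on the barrier. The forecaster reasoned that the formyl carbon should be a willing migrating group, since its own carbonyl could take up electron density from the approaching oxygen. It reasoned that C2 could become partly tetrahedral, with the oxygen bonding in while the carbon loosens. The forecaster thought that negative character left on C7 would be stabilised by the neighbouring ketone, and that positive character on C2 would be supported by its own oxygen. Both effects were expected to make the shift cheaper than that of a plain alkyl group. The forecaster judged that the tight four-membered arrangement would nevertheless demand its price.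

Next, the look of the transition state. The forecaster judged that the two sides should lie close in energy. It reasoned that such a balance, with both bonds exchanging in one small ring, should give a central transition state. The breaking carbon-carbon bond was expected to be stretched well beyond a normal single bond. The forming carbon-oxygen contact was expected to be the shorter of the two, since the forecaster thought oxygen would reach an acyl carbon comparatively early.

That is the forecast. I turn to the geometry. The calculation gives 2.07 Å for C2-C7 and 1.83 Å for C2-O4 at the transition state.

I want bond orders next, and I fix their meaning: bond orders are Wiberg bond orders in the IAO basis and charges are IAO charges, at B3LYP-D3(BJ)/def2-SVP on the data set's geometries. The calculation gives C2-C7 with a bond order of 0.41 at the transition state and C2-O4 with a bond order of 0.45. Across the other side of the ring it gives C8-O4 with a bond order of 1.41 and C8-C7 with a bond order of 1.34. On how far each has changed: C2-C7 has made 58% of its change in bond order, and C2-O4 has made 42% of its change in bond order. On the pair: the two forming and breaking bonds have made 50% of their change in bond order on average.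

The charges belong to the same picture. The calculation gives C2 with a charge of 0.33 e, O4 with a charge of -0.39 e and C7 with a charge of -0.42 e.

Now I need energies, and a convention comes with them: what follows is electronic energy at B3LYP-D3/TZVP in the gas phase wherever nothing else is named, with each barrier counted from the reactant as the data set optimised it on its own. The saddle point and the energies, at B3LYP-D3/TZVP, come from the RGD1 data set, which assigned the saddle point to this reaction with a trained classifier and reports no path followed from it at a DFT level; ours, on the data set's geometries, are the bond orders and charges, at B3LYP-D3(BJ)/def2-SVP. The data set lists this step in the opposite direction: the side told here as the reactant is the one that it lists as the product, and the barrier told here is counted from the data set's own energies of the saddle point and of that side.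

How high is the saddle point? The calculation gives a barrier in electronic energy at B3LYP-D3/TZVP in the gas phase (above the reactant as the data set optimised it on its own) that comes to 46.5 kcal/mol. For the two sides it gives a -1.5 kcal/mol reaction energy in electronic energy at B3LYP-D3/TZVP in the gas phase (between the molecules of the two sides, each as the data set optimised it on its own). For the way back it gives a reverse barrier in electronic energy at B3LYP-D3/TZVP in the gas phase (above the product as the data set optimised it on its own) that comes to 48.0 kcal/mol.

I go through the items one at a time. On the barrier: the blind forecast of 42.0 kcal/mol for the barrier in electronic energy at B3LYP-D3/TZVP in the gas phase (above the reactant as the data set optimised it on its own) lies 4.5 kcal/mol under the calculated value. On the position of the transition state: the blind forecast that the transition state would be central holds: the transition state is central. On the breaking bond: the blind forecast of 2.02 Å for C2-C7 at the transition state is 0.05 Å shorter than the calculated value and counts as a hit. On the forming bond: the forecast of 1.90 Å for C2-O4 is 0.07 Å longer than the calculated value and counts as a hit.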